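Start at the reactant end, with the molecule as drawn: `CC(C)O[C@@H:7]1[CH2:8][CH2:9][C:2]1=O`. Reading the labels round the ring gives C7, C8, C9, C2 and back to C7, so this is a four-membered carbocycle. C2 carries the carbonyl oxygen, so it is the ketone carbon. C7 is bonded to C2 and to C8, carries one hydrogen, and holds the isopropoxy group through its ether oxygen. It is also the one stereocentre. C8 and C9 are the two methylene carbons: C8 is bonded to C7, C9 is bonded to C2, and the two are bonded to each other. No formal charges anywhere.

Now the whole step, with labels, as drawn: `CC(C)O[C@@H:7]1[CH2:8][CH2:9][C:2]1=O>>CC(C)O[CH:7]=[C:2]=O.[CH2:8]=[CH2:9]`. As drawn, from left to right, this step is a [2+2] cycloreversion of a cyclobutanone to a ketene and an alkene.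

Go through the right-hand side atom by atom. One fragment holds C8 and C9 alone, `[CH2:8]=[CH2:9]`, which is ethene. The other fragment, the ketene `CC(C)O[CH:7]=[C:2]=O`, keeps C7, C2, the carbonyl oxygen and the whole isopropoxy group. The ring is gone, and the stereocentre at C7 with it. So two bonds of the ring are lost, and they lie opposite each other in it: C7-C8 breaks, C9-C2 breaks. The other two ring bonds stay in place and change in kind: C7-C2 rises to a double bond, C8-C9 rises to a double bond. No bond forms between atoms that were apart on the left. The bonds to the two oxygens stay as drawn on both sides.

The drawing leaves four things open. Where along the path does the transition state lie? How high is the climb to it? Do C7-C8 and C9-C2 change together, or one after the other? And does the path stop at anything on the way, or run straight through?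

For the bonds I follow, bond orders are Wiberg bond orders in the IAO basis and charges are IAO charges. For the energies, barriers are counted from the minimum at the reactant end of the path; unless something else is named they are given in electronic energy, in the gas phase, at B3LYP-D3(BJ)/def2-SVP.

Watch the two ring bonds that are to break. 2% into the stretch of the path in which the bonds change, the electronic energy at B3LYP-D3(BJ)/def2-SVP in the gas phase stands at 13.0 kcal/mol above the minimum at the reactant end of the path; C7-C8 is 1.72 Å long (bond order 0.84), C9-C2 is 1.52 Å long (0.95).

Next, the top of the profile, and where it comes. The transition state comes at 76% of the stretch of the path in which the bonds change. Same two bonds again, now at that saddle point. 76% into the stretch of the path in which the bonds change, the electronic energy at B3LYP-D3(BJ)/def2-SVP in the gas phase stands at 44.5 kcal/mol above the minimum at the reactant end of the path; C7-C8 is 2.70 Å long (bond order 0.14), C9-C2 is 2.02 Å long (0.37). Judged by how far the bond changes have come, the transition state is late.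

Now the height of that saddle point. The step has a barrier in electronic energy above the minimum at the reactant end of the path at B3LYP-D3(BJ)/def2-SVP in the gas phase that comes to 44.5 kcal/mol. Right beside it stands a barrier in electronic energy above the minimum at the reactant end of the path at ωB97M-V/def2-TZVP//B3LYP-D3(BJ)/def2-SVP in the gas phase that comes to 49.3 kcal/mol.

Then the question of sequence, with the two ring bonds set against each other. Along the path C9-C2 lags behind C7-C8. Each of them has its own mark along the stretch: C7-C8 is half changed at 37% of the stretch of the path in which the bonds change, and C9-C2 is half changed at 72% of that stretch.

Is there a stop on the way? The path runs in one stage.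

Now take the two ring bonds once more, at the close of the stretch. 100% into the stretch of the path in which the bonds change, the electronic energy at B3LYP-D3(BJ)/def2-SVP in the gas phase stands at 40.5 kcal/mol above the minimum at the reactant end of the path; C7-C8 is 2.94 Å long (bond order 0.02), C9-C2 is 2.54 Å long (0.08). The point at 100% of that stretch is not the path's end: its energy stands 6.1 kcal/mol above the minimum at the product end of the path. The step carries a 34.4 kcal/mol reaction energy in electronic energy between the minima at the two ends of the path at B3LYP-D3(BJ)/def2-SVP in the gas phase.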